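`CO[C:4]1=[C:9](C)[C:7](=[O:2])[C:10](=[O:8])[N:6]1C`

I start with the bonds. N6-C10 breaks. C10-C7 breaks. C10 leaves with O8 as carbon monoxide, and C10-O8 rises to a triple bond. N6-C4 rises to a double bond. C7-C9 rises to a double bond. C9-C4 drops to a single bond. I can read all of that off the drawn ring.

Now the one change. My two reactants are `CO[C:4]1=[C:9](C)[C:7](=[O:2])[C:10](=[O:8])[N:6]1C` and `C[C:9]1=[C:4](c2ccccn2)[N:6](C)[C:10](=[O:8])[C:7]1=O`. The methoxy member carries a methoxy group on C4. The 2-pyridyl member carries a 2-pyridyl ring on C4. Nothing else differs. So where does the group sit? C4 forms no bond and breaks none. It does sit in N6-C4 and in C9-C4, two bonds that change order. It is also next to N6, the atom that loses C10.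

That gives me my questions. Does the group on C4 move the barrier? Does it touch the two breaking bonds at the transition state? Does it change where the step ends?

Energies come first. Barriers are counted from the reactant at its lowest located minimum; unless something else is named they are given in electronic energy, in the gas phase, at ωB97M-V/def2-TZVP//B3LYP-D3(BJ)/def2-SVP. Now the swap on C4: from the methoxy member to the 2-pyridyl member the barrier in electronic energy above the reactant at its lowest located minimum at ωB97M-V/def2-TZVP//B3LYP-D3(BJ)/def2-SVP in the gas phase goes up by 2.1 kcal/mol, from 46.5 kcal/mol to 48.6 kcal/mol.

Next I look at the transition state, and I count by bonds. Bond orders are Wiberg bond orders in the IAO basis, at B3LYP-D3(BJ)/def2-SVP. N6 stands next to C4. I take N6-C10 as the bond to ask about, then C10-C7. How far has each one come in each member, and how evenly do they go? Side by side, the two members are about the same in the mean share of their change in bond order that the two breaking bonds have made, the share of its change in bond order that N6-C10 has made, the share of its change in bond order that C10-C7 has made and the synchronicity, all at the transition state.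

Where does the saddle point lie on the path? The transition state is late in both members.

Now I go to the far end of the step. The methoxy member ends as `C/N=C(\OC)C(C)=C=O`, the 2-pyridyl member as `C/N=C(/C(C)=C=O)c1ccccn1`, each with `[C-]#[O+]` beside it. I compare the two sides of each reaction. The reaction energy in electronic energy between the separate, relaxed molecules of the two sides at ωB97M-V/def2-TZVP//B3LYP-D3(BJ)/def2-SVP in the gas phase for the methoxy member, 32.0 kcal/mol, is lower than that for the 2-pyridyl member, 35.5 kcal/mol.

One more pair of barriers remains for me to set beside the first pair. The barrier in electronic energy above the reactant at its lowest located minimum at B3LYP-D3(BJ)/def2-SVP in the gas phase for the methoxy member, 49.2 kcal/mol, is lower than that for the 2-pyridyl member, 52.2 kcal/mol.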